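A: Take the drawing: `Cc1ccc(C)n1-c1cc2c(N)nc(N)[n:2][c:6]2[c:1](-[n:5]2[c:4]([CH3:8])cc[c:9]2[CH3:3])[cH:10]1`.

B: At the far end sits a five-membered ring, bonded through its nitrogen, with a methyl group on each carbon beside that nitrogen. Its nitrogen is bonded to a six-membered carbon ring, fused to another six-membered ring that holds ring nitrogens and amino groups. Past C10 the walk reaches C1, which carries a matching five-membered ring through N5.

A: What moves?

B: The bond N5-C1 is the axis. The motion is the passage of two linked aromatic rings through a common plane.

A: What flanks that axis?

B: Next to the axis, C6 belongs to a fused ring, C10 bears a hydrogen, C4 bears a methyl group and C9 bears a methyl group. Going through the plane brings C4 past C10 and C9 past C6.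

A: Where do the numbers come from?

B: OrbMol v2 (a neural network potential) produced both geometries and energies.

A: The forecaster saw only the drawing and the motion, and began with the methyl groups on C4 and C9, which sat against the bicycle and made a flat arrangement strongly disfavoured. Conjugation between the pyrrole and the electron-poor bicycle seemed too weak to pull the rings toward coplanarity. The forecaster placed the start a little off perpendicular, with the methyl group near N2 leaning toward its lone pair through a weak contact. In the flat form, the reasoning ran, the methyl group on C4 was pressed against H10 in a true clash, while the methyl group on C9 met the much softer side of N2, where no hydrogen stood. The outward splay of the five-membered ring eased both contacts, and the bonds could bend and the ring pucker. The forecaster therefore called the barrier moderate, lower than for an aryl with hydrogens on both sides and well short of locking the rotation.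

B: Now the calculation. The twist about N5-C1 passes from about 75° at the start to 3° at the saddle point and to about 75° at the end. The dihedral angle C4-N5-C1-C6 is 180° in the transition structure.

A: And the forecast for the start?

B: The guess for the twist at the start, 83°, lay about 8° too wide.

A: Which contacts tighten?

B: At the saddle point, where C4 meets C10, H8···H10 is down to 1.81 Å. At the transition state, where C9 meets C6, H3···N2 is down to 2.38 Å.

A: And the axis itself?

B: N5-C1 is 1.44 Å in the transition state, against 1.42 Å at the start and 1.42 Å at the end. The angle N5-C1-C10 runs from 120° at the start to 119° at the transition state and to 120° at the end.

A: What about the energy?

B: The scale is gas-phase electronic energy, from the starting minimum, save where noted. The calculation returns a climb of 27.7 kcal/mol in electronic energy to the saddle point, alongside a barrier of 31.1 kcal/mol in free energy at 298 K, Grimme's treatment of low modes. The barrier rests on one initial conformer.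

A: And the forecast figure?

B: For the barrier in electronic energy the forecast came to 10.0 kcal/mol, 17.7 kcal/mol too low.

A: What stands behind those energies?

B: The potential imitates ωB97M-V in def2-TZVPD.

A: How do the two ends compare?

B: End minus start comes to 0.0 kcal/mol in electronic energy, and the two count as level. The free energy of the step at 298 K comes to 0.5 kcal/mol.

A: What about a turn the other way?

B: One ring is symmetric about the axis in the drawing, so a turn in the opposite sense brings equivalent atoms together; it was not computed.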